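Bonds at stake in `C[C:7](C)([CH2:3]C1CC1)[N+:4](C)(C)[O-:1]>>C[C:7](C)=[CH:3]C1CC1.C[N:4](C)[OH:1]`: H3-O1 has to form, H3-C3 has to break, C7-N4 has to break. C3-C7 rises to a double bond.

Reading the left side atom by atom: N4 carries a formal positive charge, and O1, bonded to it, carries a formal negative one. N4 also holds two methyl groups and C7. C7 holds two methyl groups and C3. C3 holds the three-membered carbon ring, H3 and one further hydrogen. So the oxygen that takes H3 is bonded to the very nitrogen that leaves C7, and every bond change sits among O1, N4, C7, C3 and H3. On the right side stand `C[C:7](C)=[CH:3]C1CC1`, with C3 and C7 joined by the double bond, and `C[N:4](C)[OH:1]`, with the former H3 on O1 and no formal charge on N4. The three-membered ring is drawn unchanged on both sides. As drawn, from left to right, this step is a Cope elimination.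

The saddle point and the minima on both sides were optimised at B3LYP-D3(BJ)/def2-SVP. Every other level in these notes is a single point on those geometries. Open questions: how high is the barrier at the geometry's own level, how far from that number does each other level stand, and which sign does the reaction energy carry at each level? Here the level is B3LYP-D3(BJ)/def2-SVP in the gas phase, energies are told in electronic energy and a barrier is measured from the reactant at its lowest located minimum, save where something else is named.

The shifts come before the barriers themselves, one level at a time. With B3LYP-D3(BJ)/def2-SVP as the reference, B3LYP/6-31G(d)//B3LYP-D3(BJ)/def2-SVP gives a barrier, counted from the reactant at its lowest located minimum, that is 3.2 kcal/mol higher, in electronic energy in the gas phase. The next two levels share one functional name and carry two different basis sets. With B3LYP-D3(BJ)/def2-SVP as the reference, M06-2X/6-311+G(d,p)//B3LYP-D3(BJ)/def2-SVP gives a barrier, counted from the reactant at its lowest located minimum, that is 11.7 kcal/mol higher, in electronic energy in the gas phase. For the second basis set, with B3LYP-D3(BJ)/def2-SVP as the reference, M06-2X/def2-TZVP//B3LYP-D3(BJ)/def2-SVP gives a barrier, counted from the reactant at its lowest located minimum, that is 12.0 kcal/mol higher, in electronic energy in the gas phase. Two further functional names remain. With B3LYP-D3(BJ)/def2-SVP as the reference, PBE0-D3(BJ)/def2-SVP//B3LYP-D3(BJ)/def2-SVP gives a barrier, counted from the reactant at its lowest located minimum, that is 2.3 kcal/mol higher, in electronic energy in the gas phase. Finally, with B3LYP-D3(BJ)/def2-SVP as the reference, ωB97X-D/6-311+G(d,p)//B3LYP-D3(BJ)/def2-SVP gives a barrier, counted from the reactant at its lowest located minimum, that is 9.1 kcal/mol higher, in electronic energy in the gas phase.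

Now the barriers, in that same order of levels, starting from the reference. The calculation gives a barrier of 14.0 kcal/mol above the reactant at its lowest located minimum, in electronic energy at B3LYP-D3(BJ)/def2-SVP in the gas phase. Next comes a barrier of 17.2 kcal/mol above the reactant at its lowest located minimum, in electronic energy at B3LYP/6-31G(d)//B3LYP-D3(BJ)/def2-SVP in the gas phase. The first of the two basis sets brings a barrier of 25.7 kcal/mol above the reactant at its lowest located minimum, in electronic energy at M06-2X/6-311+G(d,p)//B3LYP-D3(BJ)/def2-SVP in the gas phase. The second brings a barrier of 26.0 kcal/mol above the reactant at its lowest located minimum, in electronic energy at M06-2X/def2-TZVP//B3LYP-D3(BJ)/def2-SVP in the gas phase. Then comes a barrier of 16.3 kcal/mol above the reactant at its lowest located minimum, in electronic energy at PBE0-D3(BJ)/def2-SVP//B3LYP-D3(BJ)/def2-SVP in the gas phase. The remaining single point yields a barrier of 23.1 kcal/mol above the reactant at its lowest located minimum, in electronic energy at ωB97X-D/6-311+G(d,p)//B3LYP-D3(BJ)/def2-SVP in the gas phase.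

Now the right side against the left, in the same order again. The reference has a reaction energy of 1.0 kcal/mol between the separate, relaxed molecules of the two sides, in electronic energy at B3LYP-D3(BJ)/def2-SVP in the gas phase. Next comes a reaction energy of -6.8 kcal/mol between the separate, relaxed molecules of the two sides, in electronic energy at B3LYP/6-31G(d)//B3LYP-D3(BJ)/def2-SVP in the gas phase. The first of the two basis sets brings a reaction energy of 3.2 kcal/mol between the separate, relaxed molecules of the two sides, in electronic energy at M06-2X/6-311+G(d,p)//B3LYP-D3(BJ)/def2-SVP in the gas phase. The second brings a reaction energy of 2.3 kcal/mol between the separate, relaxed molecules of the two sides, in electronic energy at M06-2X/def2-TZVP//B3LYP-D3(BJ)/def2-SVP in the gas phase. Then comes a reaction energy of 4.4 kcal/mol between the separate, relaxed molecules of the two sides, in electronic energy at PBE0-D3(BJ)/def2-SVP//B3LYP-D3(BJ)/def2-SVP in the gas phase. The remaining single point yields a reaction energy of 2.8 kcal/mol between the separate, relaxed molecules of the two sides, in electronic energy at ωB97X-D/6-311+G(d,p)//B3LYP-D3(BJ)/def2-SVP in the gas phase.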